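Start with the drawing: `CC(C)/[CH:8]=[S+:2]/[O-:6].c1coc([CH:9]=[CH2:7])n1>>CC(C)[C@@H:8]1[S:2][O:6][C@H:9](c2ncco2)[CH2:7]1`. In one molecule, C8 carries an isopropyl group and a hydrogen and is doubly bonded to S2; S2 has a positive formal charge and holds O6, which has a negative one. In the other molecule, C9 carries an oxazole ring, attached at the ring carbon between oxygen and nitrogen, and a double bond links C9 to C7, a methylene end. As drawn, from left to right, this step is a 1,3-dipolar cycloaddition of a sulfine (a thiocarbonyl oxide) to an alkene. C8-C7 forms and O6-C9 forms, and with S2 these atoms close a ring of five atoms. C8-S2 drops to a single bond, and C7-C9 drops to a single bond. The transition state is endo, its reacting atoms forming a ring of five.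

The drawing gives no height, so what has to be known? How high is the barrier of this step? Is that one number, or does it move with the kind of energy, the level and the medium?

Any height needs its terms stated: barriers are counted from the separated molecules; unless something else is named they are given in electronic energy, in the gas phase, at ωB97M-V/def2-TZVP//B3LYP-D3(BJ)/def2-SVP. On those terms, the calculation arrives at a 14.2 kcal/mol barrier in electronic energy above the separated molecules at ωB97M-V/def2-TZVP//B3LYP-D3(BJ)/def2-SVP in the gas phase.

Can bare electronic energy be accepted as it stands? Zero-point energy is the vibrational energy that a molecule retains in its lowest quantum state. With that term included, the step has a 15.7 kcal/mol barrier in electronic energy with zero-point energy above the separated molecules at ωB97M-V/def2-TZVP//B3LYP-D3(BJ)/def2-SVP in the gas phase. What about enthalpy? The step stands at a 15.0 kcal/mol barrier in enthalpy above the separated molecules at ωB97M-V/def2-TZVP//B3LYP-D3(BJ)/def2-SVP in the gas phase. Free energy comes next, and the calculation puts it at a 29.1 kcal/mol barrier in free energy (harmonic, 1 atm) above the separated molecules at ωB97M-V/def2-TZVP//B3LYP-D3(BJ)/def2-SVP in the gas phase. Does the treatment of the low modes matter? The answer is a 29.8 kcal/mol barrier in free energy (low modes after Grimme, 1 atm) above the separated molecules at ωB97M-V/def2-TZVP//B3LYP-D3(BJ)/def2-SVP in the gas phase. And the standard state? The harmonic treatment has a 27.2 kcal/mol barrier in free energy (harmonic, 1 M) above the separated molecules at ωB97M-V/def2-TZVP//B3LYP-D3(BJ)/def2-SVP in the gas phase. The treatment of the low modes after Grimme has a 27.9 kcal/mol barrier in free energy (low modes after Grimme, 1 M) above the separated molecules at ωB97M-V/def2-TZVP//B3LYP-D3(BJ)/def2-SVP in the gas phase.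

Does the number stay put when the geometries are kept and the method is exchanged? Here are the heights side by side: on the geometries optimised at B3LYP-D3(BJ)/def2-SVP, the saddle point's and those of the minima on both sides, the barrier in electronic energy above the separated molecules in the gas phase comes to 2.1 kcal/mol at B3LYP-D3(BJ)/def2-SVP, 6.6 kcal/mol at M06-2X/6-31G(d), 13.5 kcal/mol at M06-2X/def2-TZVP, 16.3 kcal/mol at ωB97X-D/def2-TZVP and 14.2 kcal/mol at ωB97M-V/def2-TZVP. Taken one at a time, in electronic energy in the gas phase, the change from B3LYP-D3(BJ)/def2-SVP to M06-2X/6-31G(d)//B3LYP-D3(BJ)/def2-SVP raises the barrier, counted from the separated molecules, by 4.5 kcal/mol. Next, in electronic energy in the gas phase, the change from B3LYP-D3(BJ)/def2-SVP to M06-2X/def2-TZVP//B3LYP-D3(BJ)/def2-SVP raises the barrier, counted from the separated molecules, by 11.4 kcal/mol. Likewise, in electronic energy in the gas phase, the change from B3LYP-D3(BJ)/def2-SVP to ωB97X-D/def2-TZVP//B3LYP-D3(BJ)/def2-SVP raises the barrier, counted from the separated molecules, by 14.2 kcal/mol.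

What happens once a surrounding medium enters the model? Going from the gas phase to a conductor-like polarizable continuum model of acetonitrile at B3LYP-D3(BJ)/def2-SVP, in electronic energy, raises the barrier, counted from the separated molecules, by 2.1 kcal/mol. Alongside it, going from the gas phase to the SMD (solvation model based on density) continuum model of acetonitrile at B3LYP-D3(BJ)/def2-SVP, in electronic energy, raises the barrier, counted from the separated molecules, by 1.5 kcal/mol. The remaining case is this: going from the gas phase to a conductor-like polarizable continuum model of toluene at B3LYP-D3(BJ)/def2-SVP, in electronic energy, raises the barrier, counted from the separated molecules, by 1.2 kcal/mol.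

And where does the step lead? The step ends with a -32.8 kcal/mol reaction energy in electronic energy between the minima at the two ends of the path at B3LYP-D3(BJ)/def2-SVP in the gas phase. The calculation also has a -28.5 kcal/mol reaction energy in electronic energy between the minima at the two ends of the path at ωB97M-V/def2-TZVP//B3LYP-D3(BJ)/def2-SVP in the gas phase.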